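The frontier orbitals of the two reacting molecules open the reading of the step `COC[C:4]#[CH:9].C1CO[BH:6]O1>>COC/[CH:4]=[CH:9]/[B:6]1OCCO1`. Partner A is `[CH:9]#[C:4]COC`, which bears C4 and C9, and partner B is `[BH:6]1OCCO1`, which bears B6 and H6. Partner A brings the HOMO of partner A at -7.4 eV at B3LYP-D3(BJ)/def2-SVP and the LUMO of partner A at 0.6 eV at B3LYP-D3(BJ)/def2-SVP. Partner B brings the HOMO of partner B at -7.8 eV at B3LYP-D3(BJ)/def2-SVP and the LUMO of partner B at 0.8 eV at B3LYP-D3(BJ)/def2-SVP. Two pairings of an occupied with an empty orbital are possible, and the question is which of them has the narrower gap. Here, the gap from the HOMO of partner A to the LUMO of partner B at B3LYP-D3(BJ)/def2-SVP, 8.2 eV, and the gap from the HOMO of partner B to the LUMO of partner A at B3LYP-D3(BJ)/def2-SVP, 8.3 eV, are about the same.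

As drawn, from left to right, this step is a hydroboration of an alkyne by a free monomeric borane, boron and hydrogen adding to one side over four centres. In partner A, a triple bond joins the inner carbon C4, which bears the methoxymethyl group, to the terminal carbon C9, which bears one hydrogen. Partner B is a five-membered ring of boron, two oxygens and two carbons. Its boron, B6, bears H6 and both ring oxygens. The drawing puts B6 on the terminal C9 and the former H6 on the inner C4. Two bonds form, C9-B6 and C4-H6, and one breaks, B6-H6. The hydrogen thus moves from boron to carbon, and the product is an alkene that carries the boron ring at one end.

Does the step pass through an intermediate, or do all three bonds change in one stage? Along the path the bonds change in one stage. How long are these bonds at the saddle point? The optimised structure has 1.77 Å for C9-B6 and 1.70 Å for C4-H6 and 1.27 Å for B6-H6 at the transition state. For comparison, the path begins with a B6-H6 distance of 1.20 Å at the reactant end of the path and ends with a C9-B6 distance of 1.55 Å at the product end of the path and a C4-H6 distance of 1.10 Å.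

How far has each bond come? For this question, the bond orders are of Wiberg's kind, in the IAO basis and the charges are IAO charges, at B3LYP-D3(BJ)/def2-SVP. C9-B6 has made 53% of its change in bond order at the transition state, C4-H6 has made 17% of its change in bond order and B6-H6 has made 31% of its change in bond order. In the calculation, C9-B6 is further along than B6-H6 at the transition state. The link C9-C4 is drawn triple in partner A and double in the product, and the saddle point shows a bond order of 2.22 for C9-C4 at the transition state. Where does the saddle point lie between the two ends? On average the three forming and breaking bonds stand at 33% of their change in bond order, and the saddle point is early.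

What does it cost to bend each partner into its shape at the saddle point, and how high is the pass? Here the level is ωB97M-V/def2-TZVP//B3LYP-D3(BJ)/def2-SVP in the gas phase, energies are told in electronic energy and a barrier is measured from the complex of the two partners, save where something else is named. For the bending, the electronic distortion energy of partner A at B3LYP-D3(BJ)/def2-SVP in the gas phase, 8.8 kcal/mol, is smaller than that of partner B, 27.1 kcal/mol. Against this cost stands an electronic interaction energy of -6.2 kcal/mol between the two distorted partners at the transition state at B3LYP-D3(BJ)/def2-SVP in the gas phase. The step has to cross a barrier that comes to 38.6 kcal/mol above the complex of the two partners, in electronic energy at ωB97M-V/def2-TZVP//B3LYP-D3(BJ)/def2-SVP in the gas phase. Where does the step end? Its balance is a reaction energy that comes to -43.9 kcal/mol between the minima at the two ends of the path, in electronic energy at ωB97M-V/def2-TZVP//B3LYP-D3(BJ)/def2-SVP in the gas phase.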